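Three methyl groups on the silicon, a phenyl ring on the carbonyl carbon, a methylene between the two: that is what sits around the reacting atoms in `C[Si:9](C)(C)[CH2:1][C:2](c1ccccc1)=[O:5]>>C[Si:9](C)(C)[O:5][C:2](c1ccccc1)=[CH2:1]`. Going through the left-hand side atom by atom: Si9 carries the three methyl groups, and its fourth bond goes to C1. C1 has two hydrogens plus its bond to C2. C2 is the carbonyl carbon of a ketone, with the phenyl ring joined directly to it. O5 is the carbonyl oxygen, bonded to C2 alone. So the reacting atoms make an open chain, Si9, C1, C2, O5, with silicon at one end and oxygen at the other. As drawn, from left to right, this step is a 1,3-shift of a silyl group from carbon to oxygen.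

One molecule goes in and one comes out, with the same atoms on both sides, so all the change lies in how these four atoms are connected. Si9-C1 breaks and Si9-O5 forms. The silicon has four bonds on both sides, three of them to its methyl groups, with oxygen as the fourth partner on the right. In the backbone, C1-C2 rises to a double bond and C2-O5 drops to a single bond. New in the product: C1 is a terminal methylene with its two hydrogens still on it, C2 bears the phenyl ring and a single bond to O5, and O5 bears the silicon. The phenyl ring itself is drawn the same on both sides.

Electronic energies in the gas phase, barriers from the reactant at its lowest located minimum; both levels on geometries from B3LYP-D3(BJ)/def2-SVP. At M06-2X/def2-TZVP this step's barrier is 30.3 kcal/mol, at ωB97M-V/def2-TZVP 29.8 kcal/mol: a move by -0.5 kcal/mol. In its class, 118 steps computed alike, the same change comes to -0.6 kcal/mol in the median and to between -0.9 kcal/mol and -0.4 kcal/mol in eight of ten: this step lies inside that span. What to allow for on a next step of this class computed alike: 0.3 kcal/mol around the barrier at M06-2X/def2-TZVP with the class's median added, as in eight of ten or more of these steps. For this step the sum is 29.7 kcal/mol and the barrier at ωB97M-V/def2-TZVP 29.8 kcal/mol: 0.1 kcal/mol apart, within the allowance; with nothing added the two barriers lie 0.5 kcal/mol apart; this step is itself among the 118 steps counted.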